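For the step `CS[C:2]1=[CH:3][C@@H:4]2[CH:11]=[C:7](c3ccccc3)[C@H:10]1[C:9](=O)[O:8]2>>O=[C:9]=[O:8].CS[c:2]1[cH:10][c:7](-c2ccccc2)[cH:11][cH:4][cH:3]1`, which bonds change, in what order, and how high is the barrier?

C10 carries the carbonyl carbon C9 and is bonded to C2 and C7. C2 bears the methylthio group and C7 bears the phenyl group. C4 carries the ring oxygen O8 and is bonded to C3 and C11. C9 and O8 form a two-atom bridge between C10 and C4. The carbon ring of the reactant has six members, with double bonds drawn at C2-C3 and C7-C11. Two bonds break, C10-C9 and C4-O8, and the bridge leaves as carbon dioxide. The carbon ring of the reactant becomes a benzene ring that bears the methylthio and phenyl groups.

The step drawn here, read from left to right, is a retro-Diels-Alder loss of carbon dioxide from the bicyclic adduct of a 2-pyrone and an alkyne.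

The forecaster reasoned that any intermediate would lie far higher in energy than a cyclic transition state. It concluded that the path would run in one stage. The forecaster reasoned that the new benzene ring and the release of a stable small molecule would make the step strongly downhill. It judged that the six-electron reorganization would keep the transition state from being reactant-like. It concluded that the transition state would be central. The forecaster expected the sulfur on C2 to stabilise density developing at C10 as C10-C9 loosened, which is probably mistaken, since that density would not spread onto C2, the middle carbon of the C10-C2-C3 allyl unit. It mistakenly thought that stretching the stronger ester bond C4-O8 would place charge on oxygen without compensation; in fact the C9 carbonyl would share that charge, and the positive charge left at C4 would be doubly allylic. It concluded that C10-C9 would change before C4-O8. The forecaster reasoned that moderate heating should suffice for such a loss of carbon dioxide. It expected the methylthio and phenyl groups to lower the barrier.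

The level is B3LYP-D3(BJ)/def2-SVP in the gas phase and the energies are given in electronic energy, unless something else is named; a barrier is counted from the minimum at the reactant end of the path. Charges are IAO charges and bond orders are Wiberg bond orders in the IAO basis. The blind forecast that the path would run in one stage holds: the path runs in one stage.

The bonds to watch are C10-C9 and C4-O8. 26% into the stretch of the path in which the bonds change, the electronic energy at B3LYP-D3(BJ)/def2-SVP in the gas phase stands at 11.6 kcal/mol above the minimum at the reactant end of the path; C10-C9 is 1.64 Å long (bond order 0.78), C4-O8 is 1.88 Å long (0.53).

Where does the transition state lie? The transition state comes at 33% of the stretch of the path in which the bonds change. The blind forecast that the transition state would be central does not hold: judged by how far the bond changes have come at the transition state, 36% on average (under 40% early, over 60% late), the transition state is early; the per cent of the stretch says where it lies on the way, which is another measure.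

How high is it? The climb comes out as a barrier of 17.3 kcal/mol in electronic energy above the minimum at the reactant end of the path at ωB97M-V/def2-TZVP//B3LYP-D3(BJ)/def2-SVP in the gas phase. Beside it stands a barrier of 12.2 kcal/mol in electronic energy above the minimum at the reactant end of the path at B3LYP-D3(BJ)/def2-SVP in the gas phase. The blind forecast of 27.0 kcal/mol for the barrier in electronic energy above the minimum at the reactant end of the path at B3LYP-D3(BJ)/def2-SVP in the gas phase came out 14.8 kcal/mol too high.

Do the two bonds change together or one after the other? C4-O8 reaches half of its change at 32% of the stretch of the path in which the bonds change, and C10-C9 reaches half of its change at 55% of that stretch. At the transition state, C4-O8 is further along than C10-C9. The blind forecast that C10-C9 would change before C4-O8 along the path does not hold: along the path C10-C9 lags behind C4-O8.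

Returning to C10-C9 and C4-O8, 96% into the stretch of the path in which the bonds change, the electronic energy at B3LYP-D3(BJ)/def2-SVP in the gas phase stands at 22.8 kcal/mol below the minimum at the reactant end of the path; C10-C9 is 2.34 Å long (bond order 0.10), C4-O8 is 2.44 Å long (0.02). At 96% of that stretch the path is not yet at its end: the energy there lies 27.0 kcal/mol above the minimum at the product end of the path. The calculation gives a -49.8 kcal/mol reaction energy in electronic energy between the minima at the two ends of the path at B3LYP-D3(BJ)/def2-SVP in the gas phase.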